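The question is how the two orientations in which `CCC(C)=[N+]=[N-]` can add to `C#CCC(F)(F)F` compare in barrier and in transition state.

Start with the drawn structures. In `CC[C:3](C)=[N+:5]=[N-:1]` the carbon C3 carries an ethyl group and a methyl group and is double-bonded to N5. N5 bears the formal positive charge and is double-bonded to the terminal nitrogen N1, which bears the formal negative charge. In `FC(F)(F)C[C:6]#[CH:2]` the triple bond joins C2, which carries one hydrogen, to C6, which carries the methylene end of the trifluoroethyl chain. The trifluoromethyl group stands one carbon away from C6.

Each orientation joins C3 and N1 to the two alkyne carbons, so two bonds form and a ring of five atoms results, made of C3, N5, N1, C2 and C6. C3-N5 drops to a single bond and the C2-C6 triple bond drops to a double bond in either product. The two paths start from the same structures and differ in which alkyne carbon pairs with C3.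

The substituted carbon at nitrogen path is `CC[C:3](C)=[N+:5]=[N-:1].FC(F)(F)C[C:6]#[CH:2]>>CC[C@:3]1(C)[N:5]=[N:1][C:6](CC(F)(F)F)=[CH:2]1`. Here C3-C2 forms and N1-C6 forms, which places the trifluoroethyl chain on the ring carbon bonded to N1 and gives `CC[C@@]1(C)C=C(CC(F)(F)F)N=N1`.

The substituted carbon at carbon path is `CC[C:3](C)=[N+:5]=[N-:1].FC(F)(F)C[C:6]#[CH:2]>>CC[C@:3]1(C)[N:5]=[N:1][CH:2]=[C:6]1CC(F)(F)F`. Here C3-C6 forms and N1-C2 forms, which places the chain on the ring carbon bonded to C3 and gives `CC[C@]1(C)N=NC=C1CC(F)(F)F`.

The forecaster reasoned that the two alkyl groups would make the dipole electron-rich, with C3 as its nucleophilic end and N1 as its electrophilic end. The forecaster thought that the trifluoromethyl group would lower the empty orbitals of the alkyne and make it a somewhat electron-poor partner. The forecaster reasoned that the main interaction would be between the filled orbital of the diazo compound and the empty orbital of the alkyne, and that this empty orbital would have its larger lobe on C2. C3 should therefore prefer to bond to C2 and leave N1 to close onto C6. The forecaster argued that C3 would meet the trifluoroethyl chain on the substituted carbon at carbon path and the bare terminal carbon on the other path. The forecaster expected that the substituted carbon at nitrogen path would have the lower barrier.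

Energies are given in electronic energy at ωB97M-V/def2-TZVP//B3LYP-D3(BJ)/def2-SVP in the gas phase and a barrier is counted from the separated molecules, unless something else is named. The blind forecast that the substituted carbon at nitrogen path would have the lower barrier does not hold: the barrier in electronic energy above the separated molecules at ωB97M-V/def2-TZVP//B3LYP-D3(BJ)/def2-SVP in the gas phase on the substituted carbon at nitrogen path, 10.3 kcal/mol, and that on the substituted carbon at carbon path, 11.2 kcal/mol, are about the same.

How far have the forming bonds come at the two transition states? At each of them the reacting atoms form a ring of five atoms. Here by bond order is meant the Wiberg bond order in the IAO basis, at B3LYP-D3(BJ)/def2-SVP. The transition state is early in both paths. C3-C2 has covered 28% of the way to its product bond order at the transition state of the substituted carbon at nitrogen path, and N1-C6 has covered 19% of the way to its product bond order. C3-C6 has covered 26% of the way to its product bond order at the transition state of the substituted carbon at carbon path, and N1-C2 has covered 23% of the way to its product bond order. At the transition state of the substituted carbon at carbon path, C3-C6 and N1-C2 are about equally far along.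

Now the two barriers side by side: the barrier in electronic energy above the separated molecules at ωB97M-V/def2-TZVP//B3LYP-D3(BJ)/def2-SVP in the gas phase of the substituted carbon at carbon path and that of the substituted carbon at nitrogen path lie 0.9 kcal/mol apart, which counts as about the same. For the choice between the two orientations, the substituted carbon at nitrogen path and the substituted carbon at carbon path lie too close to name a winner.

What do the two transition states look like when set next to each other? Taking the forming bonds as a pair, the mean share of their change in bond order that the two forming bonds have made at the transition state of the substituted carbon at nitrogen path, 24%, and that at the transition state of the substituted carbon at carbon path, 25%, are about the same. A second measure is the synchronicity: the synchronicity at the transition state of the substituted carbon at carbon path, 0.94, is larger than that at the transition state of the substituted carbon at nitrogen path, 0.82.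

On the product side, the reaction energy in electronic energy between the separate, relaxed molecules of the two sides at ωB97M-V/def2-TZVP//B3LYP-D3(BJ)/def2-SVP in the gas phase on the substituted carbon at nitrogen path, -62.0 kcal/mol, and that on the substituted carbon at carbon path, -61.2 kcal/mol, are about the same. A second pair of barriers stands beside the first: the barrier in electronic energy above the separated molecules at B3LYP-D3(BJ)/def2-SVP in the gas phase on the substituted carbon at nitrogen path, 7.4 kcal/mol, and that on the substituted carbon at carbon path, 8.2 kcal/mol, are about the same.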